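Student: For `Brc1ccc([C:7]([CH:5]=[C:2]=[O:10])=[O:4])cc1.FC(F)(F)[CH:8]=[O:1]>>FC(F)(F)[C@@H:8]1[O:4][C:7](c2ccc(Br)cc2)=[CH:5][C:2](=[O:10])[O:1]1`, do the bonds O4-C8 and C2-O1 have to be made, and which bonds are broken?

Tutor: Yes, two bonds have to be made: O4-C8 and C2-O1. No bond is broken outright, as no two atoms joined on the left stand apart on the right. What goes are three drawn double bonds, and I will name them once you have the molecules. As drawn, from left to right, this step is a [4+2] cycloaddition of an alpha-oxoketene with a carbonyl compound to a 1,3-dioxin-4-one. On the left stands `[O:10]=[C:2]=[CH:5][C:7](=[O:4])c1ccc(Br)cc1`. Its C2 is the ketene carbon, doubly bonded to both O10 and C5. C5 carries one hydrogen and links C2 to C7. C7 is a ketone carbon, doubly bonded to O4 and carrying a para-bromophenyl ring. The partner `[O:1]=[CH:8]C(F)(F)F` is an aldehyde: C8 bears one hydrogen and a trifluoromethyl group and is doubly bonded to O1. On the right stands one molecule, `[O:10]=[C:2]1[CH:5]=[C:7](c2ccc(Br)cc2)[O:4][C@@H:8](C(F)(F)F)[O:1]1`, with a six-membered ring. The ring runs C8, O4, C7, C5, C2, O1 and back to C8. O4-C7 drops to a single bond, and C7-C5 rises to a double bond. C5-C2 drops to a single bond. C8-O1 drops to a single bond as well. C8 now carries the two ring oxygens O1 and O4, and it is a stereocentre, drawn as one configuration. C2 is now a ring carbonyl carbon, with O10 as its carbonyl oxygen and O1 as its single-bonded neighbour.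

The geometries come from B3LYP-D3(BJ)/def2-SVP and stay the same at both levels; each reaction energy is taken between the separate, relaxed molecules of the two sides; the energies are electronic, in the gas phase. This step's reaction energy is -36.2 kcal/mol at B3LYP-D3(BJ)/def2-SVP and -28.6 kcal/mol at B3LYP-D3(BJ)/def2-TZVP; that is a shift of +7.6 kcal/mol. Within the class, over 473 counted steps, the shift has its median at +7.6 kcal/mol; +6.4 kcal/mol to +9.2 kcal/mol holds eight of ten; among those counted, this step lies inside that span. For a further step of this class, add 7.6 kcal/mol to its reaction energy at B3LYP-D3(BJ)/def2-SVP to estimate the one at B3LYP-D3(BJ)/def2-TZVP, give or take 1.6 kcal/mol, as far as that span reaches from the median; what the margin covers is the shift's spread among the counted steps, not the error of either level. On this step -36.2 kcal/mol plus 7.6 kcal/mol gives -28.6 kcal/mol, which is the value computed at B3LYP-D3(BJ)/def2-TZVP to the tenth.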